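On seeing `C[CH:10](C)[C:5](=[O:6])[C:9](N)(O)[OH:2]` set beside `N[C:9](=[O:2])O` and `C[C:10](C)=[CH:5][OH:6]`, the forecaster thought of a fragmentation in which several bonds reorganise at once. The drawn structures fix what has to happen. C9 carries an amino group and two hydroxyl groups, and it is joined to the ketone carbon C5. C5 bears the oxygen O6 and the isopropyl carbon C10, which carries two methyl groups and H10. On the way to the products C9-C5 breaks. O2-H2 breaks and O6-H2 forms, so H2 passes from one oxygen to the other. C10-H10 breaks and C5-H10 forms, so H10 passes from one carbon to its neighbour. C9-O2 rises to a double bond, C10-C5 rises to a double bond, and C5-O6 drops to a single bond.

The forecaster judged the passage of H2 between the two oxygens to be the easy part. It reasoned that the costly part would be the shift of H10 between adjacent carbons, since a hydrogen bridging the nascent double bond should be poorly stabilised. The forecaster argued that joining three reorganisations in one transition state would distort the structure, and it expected limited compensation from the new carbonyl group at C9 and from the developing enol. A demanding barrier was therefore expected. For the geometry, the forecaster pictured H10 roughly midway between its two carbons, so that the bond from C10 to H10 should be stretched partway. The bond between C9 and C5 was expected to be largely broken yet still present, since the forecaster thought that the cleavage would draw its driving force only once C9 began to acquire its double bond to O2. With all bonds assumed to be partly made and partly broken, and with an overall energy change guessed to be near zero, the forecaster concluded that the transition state should lie in the middle of the path.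

The optimised saddle point can be taken bond by bond, beginning with the carbon-carbon bond that is cleaved. The calculation has C9-C5 at 1.56 Å at the reactant end of the path and C9-C5 at 1.66 Å at the transition state. The forecast of 2.05 Å for C9-C5 came out 0.39 Å too long. The migrating hydrogen comes next: the geometries show C10-H10 at 1.11 Å at the reactant end of the path and C10-H10 at 1.91 Å at the transition state. For this distance, the forecast of 1.35 Å for C10-H10 came out 0.56 Å too short. Its new partner is found with C5-H10 at 1.15 Å, to be set against C5-H10 at 1.10 Å at the product end of the path. The other hydrogen sits with O2-H2 at 1.03 Å at the transition state and O6-H2 at 1.57 Å.

How these lengths translate into bonding needs a convention: the bond orders are of Wiberg's kind, in the IAO basis and the charges are IAO charges, at B3LYP-D3(BJ)/def2-SVP. In these terms C10-H10 has made 85% of its change in bond order at the transition state, and C5-H10 has made 79% of its change in bond order. For the cleaving carbon-carbon bond, C9-C5 has made 16% of its change in bond order. For the transfer between the oxygens, O2-H2 has made 18% of its change in bond order, and O6-H2 has made 19% of its change in bond order. The sequence along the whole path is given likewise: along the path C10-H10 and C5-H10 change together, and along the path C9-C5 lags behind C10-H10. The charges mark the same atoms, with -0.12 e on C10 at the reactant end of the path against 0.23 e on C10 at the transition state. The ketone carbon carries 0.35 e on C5 at the reactant end of the path and 0.08 e on C5 at the transition state.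

The cost remains to be stated, and for it energies are given in electronic energy at ωB97M-V/def2-TZVP//B3LYP-D3(BJ)/def2-SVP in the gas phase, unless something else is named, and a barrier is counted from the minimum at the reactant end of the path. The two ends of the path are separated by a -10.2 kcal/mol reaction energy in electronic energy between the minima at the two ends of the path at ωB97M-V/def2-TZVP//B3LYP-D3(BJ)/def2-SVP in the gas phase. The climb to the saddle point is a barrier in electronic energy above the minimum at the reactant end of the path at ωB97M-V/def2-TZVP//B3LYP-D3(BJ)/def2-SVP in the gas phase that comes to 63.5 kcal/mol. Against this value, the blind forecast of 55.0 kcal/mol for the barrier in electronic energy above the minimum at the reactant end of the path at ωB97M-V/def2-TZVP//B3LYP-D3(BJ)/def2-SVP in the gas phase came out 8.5 kcal/mol too low. Over all the bonds, on average the several forming and breaking bonds stand at 44% of their change in bond order at the transition state. As to the place of the saddle point on the path, the blind forecast that the transition state would be central holds: the saddle point is central.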